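`C/[CH:2]=[CH:1]\O.N=[C:5]=[O:6]`

The bonds to make and to unmake all lie among C1, C2, C5 and O6 of this reaction: `C/[CH:2]=[CH:1]\O.N=[C:5]=[O:6]>>[H]/N=[C:5]1/[O:6][CH:1](O)[CH:2]1C`. In this step, as in every member of its class, a carbon-carbon bond forms, a carbon-oxygen bond forms, a carbon-carbon double bond becomes a single bond and a carbon-oxygen double bond becomes a single bond; the members are steps that start from two molecules, all from a public data set and recomputed here. Of a structure only the changing bonds, and which of them have an atom in common, decide on membership; 10 non-hydrogen atoms is the largest member's size. One partner is an enol. C1 carries the hydroxyl group and one hydrogen, C2 carries the methyl group and one hydrogen, and a double bond joins C1 to C2. As drawn, the methyl group and the hydroxyl group stand on the same side of that double bond. The other partner is isocyanic acid, whose one carbon, C5, has a double bond to nitrogen and a double bond to O6. The nitrogen bears one hydrogen. Neither partner carries a formal charge as drawn. The four reacting atoms come two from each molecule: C1 and C2 from the enol, C5 and O6 from the acid. C2-C5 forms, joining the methyl-bearing carbon of the enol to the carbon of the acid. C1-O6 forms, joining the hydroxyl-bearing carbon to the oxygen of the acid. C1-C2 drops to a single bond, and C5-O6 drops to a single bond. At the saddle point the reacting atoms form a ring of four atoms. The product is an oxetane in which C1 holds two oxygens, the hydroxyl group and O6, and C5 holds an imine outside the ring. Measured from the separated molecules, the two barriers share one level, B3LYP-D3(BJ)/def2-SVP, which also gave geometries and harmonic frequencies; each gas counts as ideal, 1 atm, 298.15 K; in this class two molecules meet at the saddle point. Three terms lead from the electronic barrier to the free energy of activation: zero-point energy, thermal enthalpy, and minus the temperature times the entropy, each as a change. In free energy the barrier of this step reads 51.7 kcal/mol, in electronic energy 38.1 kcal/mol: they differ by the correction, +13.6 kcal/mol. Two molecules become one unit at the saddle point, so free motion turns into vibration: the entropy term alone comes to +12.7 kcal/mol. Among 181 steps of this class the correction runs from +12.1 kcal/mol to +15.3 kcal/mol in four cases of five, with +13.7 kcal/mol as its median; the step told here lies inside that range. To estimate a further step of this class, add 13.7 kcal/mol to its electronic barrier and expect to be within 1.6 kcal/mol, as for at least four in five counted steps. Applied here the rule yields 51.8 kcal/mol, the calculation 51.7 kcal/mol; that leaves 0.1 kcal/mol, which is inside the margin.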